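`C[BH-:4](C)[N+:8](c1cccc(Cl)c1)=[CH2:6]>>C[B:4](C)[N:8](c1cccc(Cl)c1)[CH3:6]`

`C[BH-:4](C)[N+:8](c1ccoc1)=[CH2:6]>>C[B:4](C)[N:8](c1ccoc1)[CH3:6]`

The pair shown is made of two reactions of a single class: each time, from left to right as drawn, a hydride shift from boron to carbon in the Lewis adduct of a borane and an imine.

The 3-chlorophenyl member and the 3-furyl member differ at one place: the group on N8. In the 3-chlorophenyl member that group is a six-membered carbon ring with chlorine at ring position three, counted from the carbon bonded to N8. In the 3-furyl member it is a five-membered ring of four carbons and one oxygen, bonded to N8 through ring position three, with the oxygen at position one. The left-hand side of each reaction is one molecule: B4 carries H4, two methyl groups and a formal negative charge, and it is bonded to N8, which carries a formal positive charge and a double bond to the methylene carbon C6. The right-hand side is one neutral molecule, with the former H4 bonded to C6, now a methyl carbon. The new bond is H4-C6. The B4-H4 bond is lost, and C6-N8 drops to a single bond. On both sides the changed group is bonded directly to N8, an atom whose bonds change, and stands one atom away from B4 and C6. The chlorine and the ring oxygen lie further off.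

A reaction energy is, for both members, the difference between the reactant and the product, each at its lowest located minimum, left-hand side subtracted from right-hand side; reactants and products keep the structures optimised at B3LYP-D3(BJ)/def2-SVP, at whichever level their energy is computed; a difference of 1.0 kcal/mol or less is too close to call; above that, the lower reaction energy is the more negative or less positive one; neither the kind of energy nor the medium changes: each number is an electronic reaction energy in the gas phase.

Taken at B3LYP/def2-SVP, the reaction energy is -38.7 kcal/mol in the 3-chlorophenyl member's case and -37.2 kcal/mol in the 3-furyl member's; the difference comes to 1.5 kcal/mol, and the lower value belongs to the 3-chlorophenyl member.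

The reaction energies at B3LYP-D3(BJ)/def2-SVP are -37.9 kcal/mol (the 3-chlorophenyl member) and -36.5 kcal/mol (the 3-furyl member): the 3-chlorophenyl member is lower in reaction energy by 1.4 kcal/mol.

The difference, the 3-furyl member's reaction energy less the 3-chlorophenyl member's, is itself a reaction energy: that of a formal exchange, the 3-furyl member's reaction run forwards and the 3-chlorophenyl member's run backwards.

The 3-chlorophenyl member's reaction energy shifts by +0.8 kcal/mol between B3LYP/def2-SVP and B3LYP-D3(BJ)/def2-SVP; the 3-furyl member's shifts by +0.7 kcal/mol; the difference between the two changes by 0.1 kcal/mol, from +1.5 kcal/mol to +1.4 kcal/mol.

From 95 reactions of this class 130 pairs were formed and counted: the median sizes are 0.3 kcal/mol for the shift of a reaction energy and 0.2 kcal/mol for the change of a difference; in eight pairs out of ten the change stays at 0.5 kcal/mol or less; of 83 pairs with a lower member at B3LYP/def2-SVP, that member is still the lower at B3LYP-D3(BJ)/def2-SVP in 78, the other one in none, and the call is too close in 5; the pairs counted for the class include this pair.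

Given a further pair from this class, the difference at B3LYP-D3(BJ)/def2-SVP can be put equal to the one at B3LYP/def2-SVP, a rule that is off by 0.5 kcal/mol or less eight times out of ten; the ranking is kept in 78 of 83 ranked pairs; single reaction energies are shifted more, but less than twice as much: 0.3 kcal/mol against 0.2 kcal/mol in the median; whether either level is right in itself, these counts do not say.

This pair's own difference changes by 0.1 kcal/mol between the two settings, within the rule's 0.5 kcal/mol; at B3LYP/def2-SVP as at B3LYP-D3(BJ)/def2-SVP, the lower reaction energy belongs to the 3-chlorophenyl member.

How often such an estimate holds was counted on some computed cases of the class; for further cases it may hold less often.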